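`COC(=O)[N-:4][N+:9](C)=[CH2:8].C/[CH:1]=[CH:5]\CC#N`

Two bonds have to be made, C8-C1 and N4-C5, in the step drawn as `COC(=O)[N-:4][N+:9](C)=[CH2:8].C/[CH:1]=[CH:5]\CC#N>>COC(=O)[N:4]1[N:9](C)[CH2:8][C@@H:1](C)[C@H:5]1CC#N`. C8-N9 drops to a single bond, and C1-C5 drops to a single bond as well. As drawn, from left to right, this step is a 1,3-dipolar cycloaddition of an azomethine imine to an alkene.

The dipole `COC(=O)[N-:4][N+:9](C)=[CH2:8]` has N9 as its middle atom. N9 carries the positive formal charge, a methyl group and the double bond to the methylene end C8, while N4 carries the negative formal charge and the methoxycarbonyl group. The alkene `C/[CH:1]=[CH:5]\CC#N` has a methyl group on C1 and a cyanomethyl group on C5, drawn cis to each other, and each of these two carbons bears one hydrogen. Each end of the dipole meets a different alkene carbon: C8 meets C1, the carbon with the methyl group, and N4 meets C5, the carbon with the cyanomethyl group. The methoxycarbonyl group and the cyano group appear unchanged on both sides of the arrow. The product `COC(=O)N1[C@H](CC#N)[C@H](C)CN1C` holds a five-membered ring, and two of its ring carbons are drawn as stereocentres. The transition state in the calculation has the exo shape.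

Along the path, energies are given in electronic energy at B3LYP-D3(BJ)/def2-SVP in the gas phase and a barrier is counted from the complex of the two partners, unless something else is named. For the changing bonds, by bond order is meant the Wiberg bond order in the IAO basis. The atoms to follow are two pairs, C8 with C1 and N4 with C5. Once 2% of the stretch of the path in which the bonds change lies behind, the electronic energy at B3LYP-D3(BJ)/def2-SVP in the gas phase has come to 2.4 kcal/mol above the complex of the two partners; C8-C1 measures 2.77 Å (bond order 0.07), N4-C5 measures 2.59 Å (0.07).

Where does the transition state lie? 39% of the stretch of the path in which the bonds change lies before the transition state. What do C8-C1 and N4-C5 measure at that place? Once 39% of the stretch of the path in which the bonds change lies behind, the electronic energy at B3LYP-D3(BJ)/def2-SVP in the gas phase has come to 6.7 kcal/mol above the complex of the two partners; C8-C1 measures 2.24 Å (bond order 0.33), N4-C5 measures 2.29 Å (0.25). How high is this saddle point? The computed profile gives a barrier of 6.7 kcal/mol at B3LYP-D3(BJ)/def2-SVP in the gas phase, in electronic energy, above the complex of the two partners. Beside it stands a barrier of 10.3 kcal/mol at ωB97M-V/def2-TZVP//B3LYP-D3(BJ)/def2-SVP in the gas phase, in electronic energy, above the complex of the two partners. How far have the two forming bonds come at the saddle point? Early or late is judged here by the bond orders: on average the two forming bonds have come 29% of their way at the transition state (early under 40%, late over 60%), which makes it early; the place on the way, in per cent of the stretch, is a second measure. The path has a single stage.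

The same two pairs, C8 with C1 and N4 with C5, are the ones to read on the far side of the saddle point. Once 99% of the stretch of the path in which the bonds change lies behind, the electronic energy at B3LYP-D3(BJ)/def2-SVP in the gas phase has come to 28.9 kcal/mol below the complex of the two partners; C8-C1 measures 1.56 Å (bond order 0.96), N4-C5 measures 1.64 Å (0.87). At 99% of that stretch the path is not yet at its end: the energy there lies 12.9 kcal/mol above the minimum at the product end of the path. The step comes with a -41.8 kcal/mol reaction energy at B3LYP-D3(BJ)/def2-SVP in the gas phase, in electronic energy, between the minima at the two ends of the path.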